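Put yourself in the forecaster's seat, with nothing but the drawings in front of you. The forecaster thought at once of a four-centre exchange between two carbons, each of which carries an imine nitrogen. Here are the reactants: `N=[C:5](N)[NH2:2]` and `[H]/N=[CH:7]/[O:1]N`. The products are `[H]/N=[C:5](\N)[O:1]N` and `[H]/N=[CH:7]/[NH2:2]`. What has to change between these pictures? N2-C7 forms and C5-O1 forms, while C7-O1 breaks and C5-N2 breaks. The amino group N2 is bonded to C5 in the reactant and to C7 in the product. The oxygen O1, which carries its own amino group, is bonded to C7 in the reactant and to C5 in the product. At the saddle point the reacting atoms form a ring of four atoms.

How high would you set the barrier from that alone? The forecaster reasoned that two sigma bonds must be stretched while the new ones would form with poor orbital overlap, so it expected a costly exchange. It thought that some relief could come from the imine pi bonds, because N2 could add its lone pair to C7. Against that, the forecaster argued that the lone pair of N2 would be delocalised over the three-nitrogen reactant. It reasoned that N2 would become quasi-ammonium when bonded to both carbons. The forecaster assumed that the stabilisation from that delocalisation would be given up as well, so the guessed barrier stayed large.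

Where would you place the transition state between the two sides? The forecaster judged that the delocalisation given up in one reactant should be partly repaid in the amidine product, so it expected the two sides to lie close in energy. From that closeness it inferred that the transition state should be central.

And the geometry? The forecaster pictured N2 as a bridge between the two carbons, and it thought that nitrogen would hold on more tightly than oxygen. It expected the forming N2-C7 bond to be fairly short already, since it thought that attack on the carbon bearing only hydrogen would run ahead. The breaking C5-N2 bond should, in the forecaster's view, be moderately stretched from its conjugated length.

The energies are electronic energies at B3LYP-D3/TZVP in the gas phase, each side as the set optimised it, each molecule on its own: the energies and the saddle point come from the RGD1 data set, which assigned the saddle point to this reaction with a trained classifier and reports no path followed from it at a DFT level. Ours are the bond orders (Wiberg, IAO basis) and the IAO charges, at B3LYP-D3(BJ)/def2-SVP on the set's geometries.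

Take the nitrogen bridge to begin with. The optimised saddle point has N2-C7 measuring 1.48 Å at the transition state. On that distance, the forecast of 1.55 Å for N2-C7 came out 0.07 Å too long, which counts as a hit. The other arm of the bridge is C5-N2 measuring 1.59 Å. The forecast of 1.65 Å for C5-N2 came out 0.06 Å too long, which counts as a hit.

What about the oxygen side of the ring? There the calculation finds C5-O1 measuring 2.01 Å and C7-O1 measuring 2.13 Å. The bond orders tell you how much bonding each contact carries: the bond order of C5-O1 at the transition state, 0.30, is smaller than that of N2-C7, 0.90. For the two breaking bonds, the bond order of C7-O1 at the transition state, 0.23, is smaller than that of C5-N2, 0.74.

How far has each bond come at this one picture? At carbon C7, N2-C7 has made 75% of its change in bond order at the transition state, and C7-O1 has made 79% of its change in bond order. At carbon C5, C5-O1 has made 28% of its change in bond order, and C5-N2 has made 34% of its change in bond order. Over the whole ring, the four forming and breaking bonds have made 54% of their change in bond order on average. The same analysis yields a synchronicity of 0.71 at the transition state. As for the position of the saddle point between the two sides: the blind forecast that the transition state would be central holds: this is a central transition state.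

Now the energies. Comparing products with reactants, you get a reaction energy of 2.5 kcal/mol. For the way back there is a reverse barrier of 45.0 kcal/mol above the separate products. In the forward direction the data set has a barrier above the separate reactants that comes to 47.5 kcal/mol. Set against this number, the blind forecast of 60.0 kcal/mol for the barrier came out 12.5 kcal/mol too high.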